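Which bonds have to be made and broken between the labelled atoms can be read from the reaction `CCO[C@]1(C)C[C@@H:1]2[C:2](=O)[O:4][C@H:9]1[CH:6]=[CH:3]2>>O=[C:2]=[O:4].CCO[C@]1(C)C[CH:1]=[CH:3][CH:6]=[CH:9]1`. The step drawn here, read from left to right, is a retro-Diels-Alder loss of carbon dioxide from the bicyclic adduct of a 2-pyrone and an alkene. Two bonds break, C1-C2 and C9-O4, and no two atoms that stand apart in the reactant become bonded. The reactant `CCO[C@]1(C)C[C@H:1]2[CH:3]=[CH:6][C@@H:9]1[O:4][C:2]2=O` is a bicycle of six-membered rings with C1 and C9 as its bridgeheads, each bearing one hydrogen. Three bridges of two atoms join them. One is the cyclic ester, with C2 on C1 and O4 on C9, and with C2 carrying the carbonyl oxygen. Another is the double bond between C3 and C6, with C3 on C1 and C6 on C9. The remaining bridge is a methylene group on C1 and, on C9, a quaternary carbon that bears an ethoxy group and a methyl group. The two breaking bonds release C2 and O4 with the carbonyl oxygen as carbon dioxide, in which O4-C2 rises to a double bond. In the remaining six-membered ring, C1-C3 and C6-C9 each rise to a double bond and C3-C6 drops to a single bond, which gives the cyclohexadiene `CCO[C@@]1(C)C=CC=CC1`. Geometries from B3LYP-D3(BJ)/def2-SVP; on them electronic energies in the gas phase, barriers from the reactant at its lowest located minimum. This step's barrier reads 33.5 kcal/mol at B3LYP-D3(BJ)/def2-SVP and 30.9 kcal/mol at B3LYP-D3(BJ)/def2-TZVP, a move by -2.6 kcal/mol. In its class, 244 steps computed alike, the same change comes to -2.4 kcal/mol in the median and to between -3.0 kcal/mol and -1.9 kcal/mol in eight of ten: this step lies inside that span. What carries over to a next step computed alike is the barrier at B3LYP-D3(BJ)/def2-SVP plus the class's median, with an allowance of 0.6 kcal/mol, as an estimate of the barrier at B3LYP-D3(BJ)/def2-TZVP: in the class itself that held for eight of ten or more of the steps. Left as it stands, this step's 33.5 kcal/mol at B3LYP-D3(BJ)/def2-SVP lies 2.6 kcal/mol from its barrier at B3LYP-D3(BJ)/def2-TZVP; the sum with the median, 31.1 kcal/mol, is 0.2 kcal/mol off, within the allowance. The 244 steps counted do not include this step. This step's barrier is better taken from ωB97M-V/def2-TZVP, which on the same geometries gives 40.6 kcal/mol.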